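Question: for the rearrangement `C[C:4](=[CH2:9])[O:6][CH2:5]/[CH:1]=[CH:2]/C1OCCO1>>C[C:4]([CH2:9][C@@H:2](C1OCCO1)[CH:1]=[CH2:5])=[O:6]`, what does "the barrier" mean, and how does its value depend on the kind of energy and on the starting point of the count?

Answer. The reactant `[CH2:9]=[C:4](C)[O:6][CH2:5]/[CH:1]=[CH:2]/C1OCCO1` is an ether in which O6 joins two unsaturated pieces. On one side stands C4, which carries a methyl group and a double bond to the methylene end C9. On the other side stands the methylene C5, then the double bond C1-C2, and C2 carries a five-membered ring with two oxygen atoms. In the product `[CH2:5]=[CH:1][C@@H:2]([CH2:9][C:4](C)=[O:6])C1OCCO1` C9-C2 is a new bond and O6-C5 is lost. C4-O6 rises to a double bond, which leaves a methyl ketone, and C5-C1 rises to a double bond, which leaves a vinyl group. C9-C4 drops to a single bond, and so does C1-C2. At the transition state the reacting atoms form a ring of six atoms, in a boat shape. There is one molecule and one saddle point.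

How high does this saddle point lie, and which number deserves the name? A convention comes first: what follows is electronic energy at ωB97M-V/def2-TZVP on geometries from B3LYP-D3(BJ)/def2-SVP in the gas phase wherever nothing else is named, with each barrier counted from the reactant at its lowest located minimum. On that footing the calculation gives a barrier in electronic energy above the reactant at its lowest located minimum at ωB97M-V/def2-TZVP//B3LYP-D3(BJ)/def2-SVP in the gas phase that comes to 35.3 kcal/mol.

Next, the kind of energy. As the zero-point term enters, going from electronic energy to electronic energy with zero-point energy at B3LYP-D3(BJ)/def2-SVP in the gas phase lowers the barrier, counted from the reactant at its lowest located minimum, by 1.6 kcal/mol. The result is a barrier in electronic energy with zero-point energy above the reactant at its lowest located minimum at ωB97M-V/def2-TZVP//B3LYP-D3(BJ)/def2-SVP in the gas phase that comes to 33.8 kcal/mol. For the thermal terms, going from electronic energy to enthalpy at B3LYP-D3(BJ)/def2-SVP in the gas phase lowers the barrier, counted from the reactant at its lowest located minimum, by 1.9 kcal/mol, and the computed value is a barrier in enthalpy above the reactant at its lowest located minimum at ωB97M-V/def2-TZVP//B3LYP-D3(BJ)/def2-SVP in the gas phase that comes to 33.4 kcal/mol. The free energy of activation is the free energy of the transition state minus that of the starting state, and it is the quantity that enters the rate constant in transition state theory. For this step, going from electronic energy to free energy (harmonic, 1 atm) at B3LYP-D3(BJ)/def2-SVP in the gas phase moves the barrier, counted from the reactant at its lowest located minimum, by 0.3 kcal/mol, which counts as about the same. The saddle point then shows a barrier in free energy (harmonic, 1 atm) above the reactant at its lowest located minimum at ωB97M-V/def2-TZVP//B3LYP-D3(BJ)/def2-SVP in the gas phase that comes to 35.1 kcal/mol. What does another treatment of the low modes give? It yields a barrier in free energy (low modes after Grimme, 1 atm) above the reactant at its lowest located minimum at ωB97M-V/def2-TZVP//B3LYP-D3(BJ)/def2-SVP in the gas phase that comes to 34.6 kcal/mol. And the other standard state? With harmonic modes the answer is a barrier in free energy (harmonic, 1 M) above the reactant at its lowest located minimum at ωB97M-V/def2-TZVP//B3LYP-D3(BJ)/def2-SVP in the gas phase that comes to 35.1 kcal/mol.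

Finally, the starting point of the count. The path from the saddle point ends at a reactant minimum of its own, and counting from there the calculation finds a barrier in electronic energy above the minimum at the reactant end of the path at ωB97M-V/def2-TZVP//B3LYP-D3(BJ)/def2-SVP in the gas phase that comes to 34.4 kcal/mol.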